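Can you walk me through what happens when this nitrile sulfide meets the alkyne?

Gladly. We start at the reactant end of the path, with the two molecules as drawn: `O=C(c1ccc([C:8]#[N+:2][S-:3])cc1)C(F)(F)F.Br[C:6]#[CH:7]>>O=C(c1ccc(-[c:8]2[n:2][s:3][cH:7][c:6]2Br)cc1)C(F)(F)F`. Take the left-hand molecule. A benzene ring carries two groups in para positions. One is a ketone whose carbonyl carbon bears a trifluoromethyl group. The other is the chain of C8, N2 and S3: C8 is bonded to the benzene ring, a triple bond joins C8 to N2, N2 carries the formal positive charge, and S3, at the end of the chain, carries the formal negative charge. In the second molecule a triple bond joins C6 and C7; C6 bears bromine and C7 bears hydrogen.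

Now read the right-hand side. The product has a new five-membered ring, with the benzene ring attached to it. Going round that new ring you meet C8, N2, S3, C7 and C6, and the bromine stays on C6. Comparing the two sides, two bonds form: C8-C6 and S3-C7. The ketone group appears unchanged on both sides.

As drawn, from left to right, this step is a 1,3-dipolar cycloaddition of a nitrile sulfide to an alkyne.

We need two conventions for the path. Energies are given in electronic energy at B3LYP-D3(BJ)/def2-SVP in the gas phase, unless something else is named, and a barrier is counted from the complex of the two partners. By bond order is meant the Wiberg bond order in the IAO basis.

Keep your eye on two pairs of atoms: the ring-bearing C8 with the bromine-bearing C6, and the chain-end S3 with the hydrogen-bearing C7. In the calculation, at 1% of the stretch of the path in which the bonds change the electronic energy at B3LYP-D3(BJ)/def2-SVP in the gas phase is 10.6 kcal/mol above the complex of the two partners, with C8-C6 at 2.73 Å (bond order 0.05), S3-C7 at 2.85 Å (0.09).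

Where does the transition state lie? The transition state comes at 23% of the stretch of the path in which the bonds change.

How high is that saddle point? The calculation finds a 15.0 kcal/mol barrier in electronic energy above the complex of the two partners at B3LYP-D3(BJ)/def2-SVP in the gas phase. Right beside it stands a 16.8 kcal/mol barrier in electronic energy above the complex of the two partners at ωB97M-V/def2-TZVP//B3LYP-D3(BJ)/def2-SVP in the gas phase.

How far have the bond changes come at that saddle point? Judged by how far the bond changes have come, the transition state is early. Along the path the bonds change in one stage.

Now turn to C8-C6 and S3-C7 once more. Along the computed path, at 51% of the stretch of the path in which the bonds change the electronic energy at B3LYP-D3(BJ)/def2-SVP in the gas phase is 1.4 kcal/mol below the complex of the two partners, with C8-C6 at 1.95 Å (bond order 0.67), S3-C7 at 2.44 Å (0.65). At 51% of that stretch the path is not yet at its end: the energy there lies 75.4 kcal/mol above the minimum at the product end of the path. The computed path as a whole carries a reaction energy of -76.8 kcal/mol in electronic energy between the minima at the two ends of the path at B3LYP-D3(BJ)/def2-SVP in the gas phase. On the same geometries the more reliable ωB97M-V/def2-TZVP gives this step a reaction energy of -86.1 kcal/mol.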